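Which bonds change in `[F:4][C:3][Cl:7].C[Si](C)(C)C[SiH3:1]>>C[Si](C)(C)C[SiH2:1][C@@H:3]([F:4])[Cl:7]`? C3-Si1 and C3-H1 form, and Si1-H1 breaks. Look at the carbon: C3 starts out bound to F4 and Cl7 alone, and in the product it carries four atoms, with Si1 and the former H1 as the new neighbours. H1 has moved from silicon to carbon, and Si1 keeps its other two hydrogens and its methylene link to the silicon with three methyl groups.

As drawn, from left to right, this step is an insertion of a singlet carbene into the Si-H bond of a hydrosilane.

Now a question for you: how high is the barrier of this step? And is that one number or several? One saddle point connects these structures, yet you have to decide what you count and where you begin the count. So let us fix a convention before any number appears: unless something else is named, an energy here is an electronic energy at ωB97M-V/def2-TZVP on geometries from B3LYP-D3(BJ)/def2-SVP in the gas phase and a barrier is counted from the separated molecules.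

On that footing, the calculation gives a barrier of 9.5 kcal/mol at ωB97M-V/def2-TZVP//B3LYP-D3(BJ)/def2-SVP in the gas phase, in electronic energy, above the separated molecules. What comes next? The vibrations enter, beginning with the zero-point energy. The saddle point now has a barrier of 10.7 kcal/mol at ωB97M-V/def2-TZVP//B3LYP-D3(BJ)/def2-SVP in the gas phase, in electronic energy with zero-point energy, above the separated molecules.

Then we turn to enthalpy. The enthalpy of activation is the difference in enthalpy between the saddle point and the starting molecules, a quantity that carries the zero-point and thermal energy of each. For this step you find a barrier of 10.3 kcal/mol at ωB97M-V/def2-TZVP//B3LYP-D3(BJ)/def2-SVP in the gas phase, in enthalpy, above the separated molecules.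

And in free energy? Here the computed value is a barrier of 22.9 kcal/mol at ωB97M-V/def2-TZVP//B3LYP-D3(BJ)/def2-SVP in the gas phase, in free energy (harmonic, 1 atm), above the separated molecules.

The treatment of the low modes is the next thing to vary. With that treatment, the step has a barrier of 23.5 kcal/mol at ωB97M-V/def2-TZVP//B3LYP-D3(BJ)/def2-SVP in the gas phase, in free energy (low modes after Grimme, 1 atm), above the separated molecules.

The standard state remains. For the harmonic treatment, you now read a barrier of 21.0 kcal/mol at ωB97M-V/def2-TZVP//B3LYP-D3(BJ)/def2-SVP in the gas phase, in free energy (harmonic, 1 M), above the separated molecules. For the treatment of the low modes, the corresponding entry is a barrier of 21.6 kcal/mol at ωB97M-V/def2-TZVP//B3LYP-D3(BJ)/def2-SVP in the gas phase, in free energy (low modes after Grimme, 1 M), above the separated molecules.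

So far we have kept one starting point. Is there another? Yes: the two partners can sit together in a complex at the reactant end of the path, and that minimum is a zero of its own. Counted from there, the calculation gives a barrier of 11.5 kcal/mol at ωB97M-V/def2-TZVP//B3LYP-D3(BJ)/def2-SVP in the gas phase, in electronic energy, above the complex of the two partners. In free energy, the same saddle point has a barrier of 13.4 kcal/mol at ωB97M-V/def2-TZVP//B3LYP-D3(BJ)/def2-SVP in the gas phase, in free energy (low modes after Grimme, 1 atm), above the complex of the two partners.

How far apart do the two zeros lie? Counted from the complex of the two partners the barrier in electronic energy at B3LYP-D3(BJ)/def2-SVP in the gas phase is 4.7 kcal/mol higher than counted from the separated molecules. The depth of the complex is no sharp number here: in a double-zeta basis close partners borrow each other's basis functions, and that lowers both the complex and the transition state by a few kcal/mol against the separated molecules.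

Where does the step lead? It leads to the product on the right of the drawing.

The path ends with a -67.7 kcal/mol reaction energy at ωB97M-V/def2-TZVP//B3LYP-D3(BJ)/def2-SVP in the gas phase, in electronic energy, between the minima at the two ends of the path.

The geometry calculation finds a -68.3 kcal/mol reaction energy at B3LYP-D3(BJ)/def2-SVP in the gas phase, in electronic energy, between the minima at the two ends of the path.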